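`COC(=O)[C:1]1=[C:7](c2cccnc2)[N:6](C)[C:8](=[O:3])[C:4]1=[O:9]`

A methyl group sits on N6, a pyridyl ring stands on C7, joined through the ring carbon beta to its nitrogen, and a methyl ester group stands on C1; the reaction as drawn is `COC(=O)[C:1]1=[C:7](c2cccnc2)[N:6](C)[C:8](=[O:3])[C:4]1=[O:9]>>COC(=O)[C:1](/[C:7](c1cccnc1)=[N:6]/C)=[C:4]=[O:9].[C-:8]#[O+:3]`.

The step drawn here, read from left to right, is a loss of carbon monoxide from a pyrrole-2,3-dione to an imidoylketene.

C1, C7, N6, C8 and C4 make up a five-membered ring, in that order around it, closed by the bond from C4 back to C1. C1 and C7 share the ring's carbon-carbon double bond. C8 is the carbonyl carbon of an amide, bonded to N6 and double-bonded to O3. C4 is a ketone carbon, double-bonded to O9. The two carbonyl carbons are bonded directly to each other, and C8 bears nothing beyond O3, N6 and C4. Two bonds break, N6-C8 and C8-C4, and both of them end at C8, so C8 departs with O3 as a separate molecule, `[C-:8]#[O+:3]`, in which C8-O3 rises to a triple bond. N6-C7 rises to a double bond, and C1-C7 drops to a single bond. C4-C1 rises to a double bond, while C4-O9 is drawn as a double bond on both sides. The open-chain product `C/[N:6]=[C:7](/[C:1](=[C:4]=[O:9])C(=O)OC)c1cccnc1` holds an imine at C7 and N6, with the methyl group still on N6, and a ketene at C1, C4 and O9, with C1 bearing the ester group and C7.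

Gas phase, electronic energies, barriers from the reactant at its lowest located minimum; the geometries come from B3LYP-D3(BJ)/def2-SVP. From B3LYP-D3(BJ)/def2-SVP to ωB97M-V/def2-TZVP this step's barrier goes from 45.8 kcal/mol to 42.8 kcal/mol: by -3.0 kcal/mol. In its class, 84 steps computed alike, the same change comes to -2.6 kcal/mol in the median and to between -3.9 kcal/mol and -1.6 kcal/mol in eight of ten: this step lies inside that span. A next step of this class computed alike: its barrier at B3LYP-D3(BJ)/def2-SVP plus the class's median, give or take 1.3 kcal/mol, is what to expect at ωB97M-V/def2-TZVP: it held in eight of ten or more of these steps. Tried on this step: 43.2 kcal/mol expected, 42.8 kcal/mol found at ωB97M-V/def2-TZVP: off by 0.4 kcal/mol, inside the allowance.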